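Two bonds have to be made and broken in `Brc1ccc(C[CH:6]=[O+:2][BH3-:7])cc1>>Brc1ccc(C[CH2:6][O:2][BH2:7])cc1`: H7-C6 forms and B7-H7 breaks. The step drawn here, read from left to right, is a hydride shift from boron to carbon in the Lewis adduct of a borane and a carbonyl compound. The reactant is built on an aldehyde whose oxygen, O2, is bonded to the boron atom B7. As drawn, O2 carries a formal positive charge and B7 a formal negative charge. B7 has four bonds: one to O2 and three to hydrogen, H7 among them. C6 is the aldehyde carbon, with one hydrogen, a double bond to O2, and a methylene group that links it to a six-membered benzene ring bearing bromine para to that methylene. The C6-O2 bond drops to a single bond. In the product, C6 is a methylene carbon that holds the former H7 and one further hydrogen, bonded to O2 and to the benzylic methylene group. O2 is a neutral oxygen with single bonds to C6 and B7. B7 is neutral, with three bonds: two to hydrogen and one to O2. The product is an alkoxyborane, with a two-carbon chain between O2 and the ring. Nothing was optimised in a solvent model: the gas-phase geometries are kept, and the energy in such a model is computed on them as they are; barriers are told in electronic energy, at B3LYP-D3(BJ)/def2-SVP; as its zero a barrier has the reactant at its lowest located minimum. This step's barrier is 15.4 kcal/mol in the gas phase and 17.0 kcal/mol in a conductor-like polarizable continuum model of toluene, and the shift is +1.6 kcal/mol. Across the 257 steps counted in this class, the median of the shifts is +1.5 kcal/mol, and +1.1 kcal/mol to +1.9 kcal/mol is the span of eight in ten; this step belongs to those counted and lies within that span. Should a further step of the class come up, the barrier in the conductor-like model of toluene is estimated as the one in the gas phase plus 1.5 kcal/mol, the margin being 0.4 kcal/mol, the farthest that the span runs from its median; that margin is on the change of medium alone. Carried out on this step, the rule gives 15.4 kcal/mol plus 1.5 kcal/mol, that is 16.9 kcal/mol; the calculation in the conductor-like model of toluene gives 17.0 kcal/mol, so that 0.1 kcal/mol lies between the two, inside the margin; without the 1.5 kcal/mol of the rule the gap is 1.6 kcal/mol.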